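Here is the step: `[Ni:6](<-[P:1](C1CCCCC1)(C1CCCCC1)C1CCCCC1)([CH2:2][CH2:3]c1c(c(c(c2c1CCN(C2)C(/C=C/c1cnccc1)=O)Cl)O)O)[Cl:5]>>[NiH:6]<-1([Cl:5])(<-[CH2:2]=[CH:3]1c1c(O)c(c(c2c1CCN(C2)C(=O)/C=C/c1cnccc1)Cl)O)<-[P:1](C1CCCCC1)(C1CCCCC1)C1CCCCC1`. Begin at the pyridine ring, follow the alkene to the amide carbonyl, pass through the amide nitrogen into its ring, and reach the fused benzene ring, which carries a chlorine and two hydroxyl groups. The next carbon out is C3, bonded to H3 and to C2, and C2 is bonded to Ni6, the end of the walk. As drawn, the step is a beta-hydride elimination at nickel. What sits on the metal? The ligands of Ni6 at the start include tricyclohexylphosphine and chloride. Both energies and geometries stem from the neural network potential OrbMol v2. Which atoms move? In the drawing Ni6-H3 forms while C3-H3 breaks; C3 joins Ni6 as part of the bound alkene. The drawing leaves a few things open. Does anything hold H3 at the start beyond its bond to C3? At the start H3 and C3 are held by Ni6 in an agostic contact, which the drawing does not show. C3-H3 is 1.24 Å at the start, and Ni6-C3 is 2.09 Å at the start. How are the groups placed around Ni6 at both ends? At the start C2 stands across Ni6 from P1, at the end the former H3 from Cl5, and no rearranged form was computed. Which spin state goes with all this? All three points were computed with paired spins, as a singlet. This is a single step of the cycle, from a complex treated as formed. Now the shape across the three points, beginning with the hydrogen on the metal. At the start Ni6-H3 is 1.57 Å, at the transition state 1.43 Å, at the end 1.44 Å. No length is given for C3-H3 at the transition state, where the method is less certain. Then the carbon frame. At the start Ni6-C2 is 1.89 Å, at the transition state 2.02 Å. C2-C3 moves from 1.47 Å through 1.40 Å in the transition state to 1.36 Å. Then the other ligands. Ni6-P1 measures 2.19 Å at the transition state, against 2.26 Å at the start and 2.14 Å at the end. At the start Ni6-Cl5 is 2.18 Å, at the saddle point 2.22 Å, at the end 2.25 Å. OrbMol v2 imitates ωB97M-V/def2-TZVPD; a small network trained at that level on like steps corrected its electronic energies. On to the energies. Values are gas-phase electronic energy, counted from the first minimum. The step passes over a barrier that comes to 3.3 kcal/mol. The barrier rests on one starting conformer. The second minimum sits 1.0 kcal/mol below the first. Electronic energies include no zero-point energy, while a hydrogen moves in this step.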